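Start with the drawing, `C[C:2]#[N+:5][N-:4][C:1](C(F)(F)F)=[O:6]>>C[c:2]1[n:5][n:4][c:1](C(F)(F)F)[o:6]1`. On the left, a methyl group sits on C2 and a trifluoromethyl group sits on the carbonyl carbon C1. C2 has two neighbours in all: that methyl group and N5. C1 has three: the trifluoromethyl group, N4 and the carbonyl oxygen O6. The reactant is one open chain that runs from C2 through N5 and N4 to C1, with O6 on the end of it. C2 is triple-bonded to N5, which carries a formal plus charge. N4, next to it, carries a formal minus charge and is singly bonded to C1. No second molecule takes part: the chain closes on itself. The carbonyl oxygen O6 bonds to C2, and the new bond C2-O6 forms. In the same step C1-O6 drops to a single bond, N4-C1 rises to a double bond, and C2-N5 goes from a triple to a double bond. The product is a neutral ring of five atoms. O6 now has C2 and C1 as its two neighbours, and both formal charges are gone.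

This reaction's class has a card (a summary in numbers, counted over reactions of one class), which rests on 36 reactions of our own computing; each is, as drawn, a ring closure of an N-acyl nitrile imine to a 1,3,4-oxadiazole; they all start from a nitrile imine with a carbon-bound group on the nitrile carbon and an acyl, methoxycarbonyl, dimethylcarbamoyl or (methylthio)carbonyl group on the end nitrogen. A barrier counts from the minimum at the reactant end of the path; all energies are electronic, at ωB97M-V/def2-TZVP//B3LYP-D3(BJ)/def2-SVP in the gas phase. With 5.1 kcal/mol as their median, eight of ten of the card's barriers fall between 4.8 kcal/mol and 5.7 kcal/mol. As an estimate for a member left out, the median of the others has a mean absolute error of 0.4 kcal/mol; for 100% of the members it lies within two kcal/mol. Without this reaction in the count the card's median, its estimate, is 5.1 kcal/mol. Calculated, this reaction's barrier is 5.6 kcal/mol. This barrier lies at the upper edge of the span in which eight of ten of the card's barriers lie, within 0.1 kcal/mol of that end. At 0.5 kcal/mol too low, the estimate's miss is about as large as the card's mean error of 0.4 kcal/mol. At the saddle point, C2-O6: between 2.28 Å and 2.31 Å in eight of ten of the card's reactions, 2.30 Å by the card's estimate, 2.29 Å in the calculation.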